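Which groups sit on or next to the reacting atoms in `C[N:9]1[CH2:8][C@:5](C)(c2cccc(C#N)c2)[C:2]1=O>>C[N:9]=[C:2]=O.C[C:5](c1cccc(C#N)c1)=[CH2:8]`? The reactant is a four-membered ring of N9, C8, C5 and C2. N9 is an amide nitrogen and bears a methyl group. C8 is a methylene carbon with two hydrogens, bonded to N9 and C5. C5 is a quaternary stereocentre: beyond its two ring bonds it bears a methyl group and a phenyl ring, and that phenyl ring carries a cyano group meta to C5. C2 is the carbonyl carbon, bonded to C5 and N9, with its oxygen outside the ring.

The step drawn here, read from left to right, is a [2+2] cycloreversion of a beta-lactam to an alkene and an isocyanate.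

Which bonds of the ring are lost? C5-C2 breaks, and C8-N9 breaks. These two stand opposite each other in the ring, which therefore comes apart into an N9, C2 pair and a C5, C8 pair.

What is new in the two molecules that leave? N9-C2 rises to a double bond. C5-C8 rises to a double bond. The molecule that holds N9 and C2 is the isocyanate `C[N:9]=[C:2]=O`, where C2 now bears two double bonds, one to N9 and one to its oxygen. The molecule that holds C5 and C8 is the alkene `[CH2:8]=[C:5](C)c1cccc(C#N)c1`, where C8 is now a terminal methylene end and C5 has lost its stereocentre.

Geometries from B3LYP-D3(BJ)/def2-SVP; on them electronic energies in the gas phase, barriers from the reactant at its lowest located minimum.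

This step's barrier is 57.1 kcal/mol at B3LYP-D3(BJ)/def2-SVP and 59.8 kcal/mol at ωB97M-V/def2-TZVP: it moves by +2.7 kcal/mol. For that change the class's median is +2.3 kcal/mol over 46 steps computed alike; eight of ten lie between +1.4 kcal/mol and +4.7 kcal/mol; this step lies inside that span. The allowance is larger than the size of the class's median move, +2.3 kcal/mol, and carries more weight; the ωB97M-V/def2-TZVP barrier of a next step computed alike is estimated from its B3LYP-D3(BJ)/def2-SVP barrier by adding the class's median, and 2.4 kcal/mol is the allowance: the sum lay that near in eight of ten or more of the steps counted. Taken as it is, this step's barrier at B3LYP-D3(BJ)/def2-SVP misses the one at ωB97M-V/def2-TZVP by 2.7 kcal/mol; the class's median added gives a sum of 59.4 kcal/mol, 0.4 kcal/mol away: within the allowance. The 46 steps counted do not include this step.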